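`C[C:9](O)([CH3:3])[C:6]1(C)[O:5][CH2:8]1`

Two neighbouring carbons carry the groups of interest in the reactant. C9 bears a hydroxyl group and two methyl groups, one of which is C3. The molecule also contains a three-membered ring made of two carbons and one oxygen. C6 is the ring carbon bonded to C9, and it bears a methyl group of its own; C8 is the ring methylene and O5 the ring oxygen. Besides O5 and C6, C8 carries only its two hydrogens. The reaction as drawn is `C[C:9](O)([CH3:3])[C:6]1(C)[O:5][CH2:8]1>>C[C:9](O)=[C:6](C)[CH3:3].[O:5]=[CH2:8]`.

Comparing the two sides atom by atom gives the changes. The methyl group C3 leaves C9 and ends up on C6, so C9-C3 breaks and C6-C3 forms. C6 also parts from both ring partners: C6-C8 breaks and C6-O5 breaks. C8 and O5 stay joined and leave as formaldehyde, `[CH2:8]=[O:5]`, in which C8-O5 rises to a double bond. The rest of the molecule is the enol `C[C:6]([CH3:3])=[C:9](C)O`, in which C6-C9 rises to a double bond, with a hydroxyl group and a methyl group on C9 and two methyl groups on C6. The oxygen of the hydroxyl group and the remaining methyl groups keep their bonds. Three bonds break and one forms in this one step.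

Where along the path does the transition state lie, and how high is it? Do the four bonds change together, or one after the other? Which of the two ring bonds at C6 goes through its change sooner, and how does C6-C3 stand against C6-C8?

The path is now followed from the reactant end. The level is B3LYP-D3(BJ)/def2-SVP in the gas phase and the energies are given in electronic energy, unless something else is named; a barrier is counted from the minimum at the reactant end of the path. Bond orders are Wiberg bond orders in the IAO basis. Along the path, the atoms to look at are C3, with its two partners C9 and C6, and the two ring bonds at C6. In the calculation, 26% into the stretch of the path in which the bonds change, the electronic energy at B3LYP-D3(BJ)/def2-SVP in the gas phase stands at 71.7 kcal/mol above the minimum at the reactant end of the path; C6-C3 is 1.97 Å long (bond order 0.31), C9-C3 is 1.90 Å long (0.59), C6-C8 is 1.51 Å long (0.95), C6-O5 is 2.07 Å long (0.38).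

The next thing to locate is the top of the climb. The transition state comes at 34% of the stretch of the path in which the bonds change, and judged by how far the bond changes have come, the transition state is central. The climb comes out as a barrier of 75.6 kcal/mol in electronic energy above the minimum at the reactant end of the path at B3LYP-D3(BJ)/def2-SVP in the gas phase, with a barrier of 76.6 kcal/mol in electronic energy above the minimum at the reactant end of the path at ωB97M-V/def2-TZVP//B3LYP-D3(BJ)/def2-SVP in the gas phase alongside.

And at the transition state itself, how do the bonds stand against C6-C8? At the transition state, C6-O5 is further along than C6-C8, and at the transition state, C6-C3 is further along than C6-C8.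

Now the sequence of the bond changes. The path has a single stage. As for the ring bonds, along the path C6-C8 lags behind C6-O5. Likewise, along the path C6-C3 changes before C6-C8, and along the path C9-C3 changes before C6-C8.

Next to look at are the length of C6-C3 and the state of the ring bond C6-C8. Then, 74% into the stretch of the path in which the bonds change, the electronic energy at B3LYP-D3(BJ)/def2-SVP in the gas phase stands at 51.8 kcal/mol above the minimum at the reactant end of the path; C6-C3 is 1.54 Å long (bond order 0.96), C9-C3 is 2.33 Å long (0.05), C6-C8 is 1.83 Å long (0.54), C6-O5 is 2.51 Å long (0.06). At 74% of that stretch the path is not yet at its end: the energy there lies 51.2 kcal/mol above the minimum at the product end of the path. The calculation gives a reaction energy of 0.6 kcal/mol in electronic energy between the minima at the two ends of the path at B3LYP-D3(BJ)/def2-SVP in the gas phase.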